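`CC(C)[N:9]=[N+:7]=[N-:2].O=[N+]([O-])[C:3]1=[CH:5]CCC1`

Notes to self, starting from the drawing. On the azide, N9 carries an isopropyl group, N7 is the middle nitrogen and N2 is the open end. On the alkene, C3 carries the nitro group and sits in a ring of five carbons; C5, its partner in the double bond, carries one hydrogen and a ring methylene. The whole step as drawn: `CC(C)[N:9]=[N+:7]=[N-:2].O=[N+]([O-])[C:3]1=[CH:5]CCC1>>CC(C)[N:9]1[N:7]=[N:2][C@:3]2([N+](=O)[O-])CCC[C@H:5]12`.

The step drawn here, read from left to right, is a 1,3-dipolar cycloaddition of an azide to an alkene.

Reading across the arrow: N9-C5 forms and N2-C3 forms, so two new bonds tie the azide to the carbon ring. N9-N7 drops to a single bond, and C5-C3 drops to a single bond as well. In the product, C3 holds both the nitro group and N2, and the isopropyl group is still on N9. At the saddle point the reacting atoms N9, N7, N2, C3 and C5 form a ring of five atoms.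

The saddle point and the minima on both sides were optimised at B3LYP-D3(BJ)/def2-SVP in gas phase; every other level here is a single point on those structures. Open questions: how high is the barrier at the geometry's own level, and what happens to that number with the same functional and another basis set, or with the same basis set and another functional? How large is the reaction energy?

Convention for these notes: unless something else is named, an energy here is an electronic energy at B3LYP-D3(BJ)/def2-SVP in the gas phase and a barrier is counted from the separated molecules.

Take the basis set first: going from B3LYP-D3(BJ)/def2-SVP to B3LYP-D3(BJ)/6-31G(d)//B3LYP-D3(BJ)/def2-SVP, in electronic energy in the gas phase, moves the barrier, counted from the separated molecules, by 0.1 kcal/mol: the two values count as about the same. Now the other functional, on the original basis set: going from B3LYP-D3(BJ)/def2-SVP to ωB97X-D/def2-SVP//B3LYP-D3(BJ)/def2-SVP, in electronic energy in the gas phase, raises the barrier, counted from the separated molecules, by 3.3 kcal/mol.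

Now the barriers themselves. Level after level on the same structures (the saddle point and the minima on both sides, from B3LYP-D3(BJ)/def2-SVP), the barrier in electronic energy above the separated molecules in the gas phase reads 7.2 kcal/mol at B3LYP-D3(BJ)/def2-SVP, 7.1 kcal/mol at B3LYP-D3(BJ)/6-31G(d) and 10.5 kcal/mol at ωB97X-D/def2-SVP.

The two sides of the step still need comparing. The calculation gives a reaction energy that comes to -31.1 kcal/mol in electronic energy between the separate, relaxed molecules of the two sides at B3LYP-D3(BJ)/def2-SVP in the gas phase. The single points on the same structures then supply a reaction energy that comes to -30.8 kcal/mol in electronic energy between the separate, relaxed molecules of the two sides at B3LYP-D3(BJ)/6-31G(d)//B3LYP-D3(BJ)/def2-SVP in the gas phase. The third entry for these notes is a reaction energy that comes to -38.1 kcal/mol in electronic energy between the separate, relaxed molecules of the two sides at ωB97X-D/def2-SVP//B3LYP-D3(BJ)/def2-SVP in the gas phase. Outside that comparison, ωB97M-V/def2-TZVP, which benchmarks usually find more accurate, gives this step a barrier of 12.8 kcal/mol and a reaction energy of -33.8 kcal/mol on the same geometries.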